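`CC(C)/[CH:9]=[S+:6]/[O-:4].CC(=O)[C:3](C)=[CH2:7]`

The ring to watch is the one of five reacting atoms at the transition state, C9, S6, O4, C7 and C3, and the reaction as drawn is `CC(C)/[CH:9]=[S+:6]/[O-:4].CC(=O)[C:3](C)=[CH2:7]>>CC(=O)[C@@:3]1(C)[C@@H:9](C(C)C)[S:6][O:4][CH2:7]1`.

Take the left side the way you would take any two reagents on a page. In the sulfur compound, C9 carries an isopropyl group and one hydrogen and is double-bonded to S6. S6 has the formal plus charge, and O4, singly bonded to S6, has the formal minus. That makes a chain of three atoms with C9 and O4 as its two ends. The other reactant is a small ketone: C3 carries a methyl group and an acetyl group and is double-bonded to C7, a methylene end. It brings a pair of atoms, C3 and C7.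

Now turn to the right side. There, C9 is joined to C3 and O4 is joined to C7, so the chain of three and the pair close into a five-membered ring of C3, C9, S6, O4 and C7. The carbon of the sulfur compound has gone to the ketone carbon that carries the methyl and acetyl groups, and the oxygen has gone to the methylene end. Two new bonds appear, both in the same step. The product as drawn has no formal charges, and S6 stands between C9 and O4 as a plain two-bonded sulfur. C3 now has four carbon neighbours: the methyl carbon, the acetyl carbon, C9 and C7. C7 stands between C3 and O4, and the product has stereocentres at C3 and C9. The acetyl carbonyl and the isopropyl group are drawn the same on both sides. The transition state is endo, with the acetyl carbonyl s-trans to the reacting C3-C7 double bond.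

How high is the pass over this step?

Energies are electronic, at B3LYP-D3(BJ)/def2-SVP; the barrier is counted from the complex of the two partners; each number in a solvent rests on single points at the gas-phase geometries and is set against the gas phase; 0.5 kcal/mol or less counts as about the same. The calculation finds a barrier of 14.1 kcal/mol in the gas phase for this step. Acetonitrile raises the barrier by 0.4 kcal/mol in the conductor-like model and lowers it by 0.2 kcal/mol in SMD: both count as about the same as in the gas phase. Toluene raises the barrier by 0.2 kcal/mol in the conductor-like model and lowers it by 0.2 kcal/mol in SMD: both count as about the same as in the gas phase. In the conductor-like model the barrier comes out about the same in acetonitrile and in toluene: 0.2 kcal/mol apart. Charges are IAO charges. The labelled atoms are C9, S6 and O4 of the sulfur compound and C3 and C7 of the ketone: C9-C3 forms, O4-C7 forms, C9-S6 drops to a single bond, C3-C7 drops to a single bond, and S6-O4 is drawn single on both sides. At the transition state the labelled atoms bear 0.54 e less charge, signs aside, than at the reactant end of the path. Of every 100 steps computed alike whose labelled atoms bear over 0.10 e less charge, signs aside, at the transition state, acetonitrile in the conductor-like model lowers the barrier in 31, leaves it about the same in 35 and raises it in 34: this step is one of the 35 with about the same barrier; in SMD acetonitrile leaves this step's barrier about the same. The def2-SVP basis is too small for the bonds of oxidised sulfur. With the geometries unchanged, a better level, ωB97M-V/def2-TZVP, gives this step a gas-phase barrier of 22.7 kcal/mol.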